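Let us start with what the forecaster could see: the two structures, the bonds that change, the level, the medium, and no number of the calculation. On the board we draw the step: `CO[C:3](=O)[C@:9]1(C)[CH:7]=[CH:2][C:6](c2cccnc2)=[CH:1]1>>CO[C:3](=O)[C@@H:1]1[C:9](C)=[CH:7][CH:2]=[C:6]1c1cccnc1`.

As drawn, from left to right, this step is a [1,5]-sigmatropic shift of an acyl group around a cyclopentadiene ring.

We read the reactant. The ring has five carbons. C9 is the saturated one, and it carries the methyl group and the ester group, whose carbonyl carbon is C3. C7 and C2 share one ring double bond, C6 and C1 share the other, and C6 bears the pyridyl group. In the product C1 holds a hydrogen and the ester group, and C9 with its methyl group belongs to a ring double bond. C3-C9 breaks and C3-C1 forms. As drawn, C9-C7 and C6-C2 rise to double bonds, and C1-C6 and C2-C7 drop to single bonds.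

The forecaster reasoned that a carbonyl carbon would be a good migrating group. It reasoned that the low-lying carbon-oxygen antibonding orbital should let C3 interact with the ring's pi system in a bridged arrangement. The quaternary starting carbon was thought to add some extra demand. The forecaster concluded that these two considerations would set the barrier. The forecaster judged the step to be close to thermoneutral or slightly downhill. It concluded that the transition state should be central. It expected the two partial bonds from C3 to be nearly equal and well stretched. The breaking bond C3-C9 was expected to be a trace shorter than the forming bond C3-C1, since the product side should be a little more stable.

Now we turn to the calculation and take the path as a whole. The path has a single stage, and the saddle point has a single imaginary frequency of 615i cm-1.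

We begin with the bond that breaks. Our starting point is C3-C9 at 1.53 Å at the reactant end of the path. The saddle point has C3-C9 at 1.87 Å at the transition state. The forecast of 2.12 Å for C3-C9 was 0.25 Å too long.

Now the bond that forms. The computed product has C3-C1 at 1.52 Å at the product end of the path. At the saddle point we find C3-C1 at 1.88 Å at the transition state. The forecast of 2.18 Å for C3-C1 was 0.30 Å too long. Side by side, C3-C1 at the transition state, 1.88 Å, and C3-C9, 1.87 Å, are about the same. We watch the motion as well: of the stretching of the two forming and breaking bonds in the imaginary mode, C3-C1 makes up 51%, and of the stretching of the two forming and breaking bonds in the imaginary mode, C3-C9 makes up 49%.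

Next we ask what these partial bonds amount to in electrons. The bond orders are of Wiberg's kind, in the IAO basis and the charges are IAO charges, at B3LYP-D3(BJ)/def2-SVP. The two bonds at C3 carry a bond order of 0.43 for C3-C1 at the transition state and a bond order of 0.45 for C3-C9. On the side of the new ring double bonds we have a bond order of 1.28 for C9-C7 and a bond order of 1.34 for C6-C2. On the side of the old ones we have a bond order of 1.31 for C1-C6 and a bond order of 1.49 for C2-C7. We also write the charge of the carbon in transit on the board: 0.52 e on C3 at the reactant end of the path, then 0.51 e on C3 at the transition state.

How far have the two bonds come? C3-C1 has covered 46% of the way to its product bond order, and C3-C9 has covered 52% of the way to its product bond order. On average the two forming and breaking bonds stand at 49% of their change in bond order, with a synchronicity of 0.93 at the transition state. The blind forecast that the transition state would be central holds: this is a central transition state.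

That leaves the energy, and we fix our convention for it here. Barriers are counted from the reactant at its lowest located minimum; unless something else is named they are given in electronic energy, in the gas phase, at ωB97M-V/def2-TZVP//B3LYP-D3(BJ)/def2-SVP. For the step from end to end, the board gets a reaction energy in electronic energy between the separate, relaxed molecules of the two sides at ωB97M-V/def2-TZVP//B3LYP-D3(BJ)/def2-SVP in the gas phase that comes to -4.3 kcal/mol. A polar continuum comes next. Going from the gas phase to the SMD (solvation model based on density) continuum model of acetonitrile at B3LYP-D3(BJ)/def2-SVP, in electronic energy, moves the barrier, counted from the reactant at its lowest located minimum, by 0.8 kcal/mol, which counts as about the same. A nonpolar one goes beside it. Going from the gas phase to the SMD (solvation model based on density) continuum model of toluene at B3LYP-D3(BJ)/def2-SVP, in electronic energy, moves the barrier, counted from the reactant at its lowest located minimum, by 0.4 kcal/mol, which counts as about the same. Then we write down the climb itself. On the geometries optimised at B3LYP-D3(BJ)/def2-SVP, the saddle point's and those of the minima on both sides, the barrier in electronic energy above the reactant at its lowest located minimum in the gas phase comes to 26.6 kcal/mol at B3LYP-D3(BJ)/def2-SVP, 26.9 kcal/mol at B3LYP-D3(BJ)/6-31G(d), 28.1 kcal/mol at M06-2X/6-311+G(d,p), 24.7 kcal/mol at PBE0-D3(BJ)/def2-SVP and 29.6 kcal/mol at ωB97M-V/def2-TZVP. The blind forecast of 28.0 kcal/mol for the barrier in electronic energy above the reactant at its lowest located minimum at ωB97M-V/def2-TZVP//B3LYP-D3(BJ)/def2-SVP in the gas phase was 1.6 kcal/mol too low, which counts as a hit.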